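Notes on one pair, for later. The 2-furyl member: `C[N:4]([CH2:2][CH:7]=[CH2:3])[C:9](c1ccco1)=[CH2:5]>>C/[N:4]=[C:9](/c1ccco1)[CH2:5][CH2:3][CH:7]=[CH2:2]`. The 2-pyridyl member: `C[N:4]([CH2:2][CH:7]=[CH2:3])[C:9](c1ccccn1)=[CH2:5]>>C/[N:4]=[C:9](/c1ccccn1)[CH2:5][CH2:3][CH:7]=[CH2:2]`.

One class holds both reactions shown: taken from left to right as drawn, either one is a Claisen-type [3,3]-sigmatropic rearrangement of an allyl vinyl or allyl aryl ether, sulfide or amine.

Both reactions share one labelled core. On the left-hand side of each stands a tertiary amine: N4 carries a methyl group, an allyl chain through C2, C7 and C3, and C9, and C9 is double-bonded to the methylene carbon C5. On the right-hand side of each stands an open-chain imine with N4 as its nitrogen and an alkenyl chain on C9, running from C5 through C3 and C7 to C2.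

Drawn bonds, for both: C5-C3 forms and N4-C2 breaks. C9-N4 rises to a double bond, and so does C2-C7. C5-C9 drops to a single bond, and so does C7-C3.

The one changed group is the ring on C9. In the 2-furyl member it is a five-membered ring with one oxygen, attached through the carbon next to that oxygen. In the 2-pyridyl member it is a six-membered ring with one nitrogen, attached through the carbon next to that nitrogen. On both sides of both reactions, this ring sits directly on C9, an atom whose bonds change.

In the solvent model no structure is relaxed again: reactants and products stand as optimised in the gas phase; for both members the reaction energy is taken between the reactant and the product, each at its lowest located minimum, right-hand side less left-hand side; lower means further towards the negative; at 1.0 kcal/mol or less apart, two reaction energies are too close to call; only the medium changes; the reaction energies stay electronic and at B3LYP-D3(BJ)/def2-SVP.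

In the gas phase the 2-furyl member shows a reaction energy of -7.0 kcal/mol, the 2-pyridyl member one of -9.7 kcal/mol, so that the 2-pyridyl member lies 2.7 kcal/mol lower.

The 2-furyl member's reaction energy in a conductor-like polarizable continuum model of toluene amounts to -7.7 kcal/mol, the 2-pyridyl member's to -9.3 kcal/mol, so that the 2-pyridyl member lies 1.6 kcal/mol lower.

Subtracting the 2-furyl member's reaction energy from the 2-pyridyl member's gives the energy of a formal exchange: the 2-pyridyl member's reaction forwards, the 2-furyl member's backwards.

The 2-furyl member's reaction energy shifts by -0.7 kcal/mol between the gas phase and the conductor-like model of toluene; the 2-pyridyl member's shifts by +0.4 kcal/mol; the difference reads -2.7 kcal/mol in the gas phase and -1.6 kcal/mol in the conductor-like model of toluene and so changes by 1.1 kcal/mol.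

Within the class (1,477 counted pairs from 1,515 reactions), signs aside, the median is 0.6 kcal/mol for a reaction energy's shift and 0.3 kcal/mol for a difference's change, and 0.6 kcal/mol bounds the change in eight pairs out of ten; ranking is possible in the gas phase for 1,083 pairs: in the conductor-like model of toluene the ranking comes out the same in 1,015, opposite in none, too close to call in 68; this pair was itself counted.

Looking ahead to the next pair of this class, take the difference in the conductor-like model of toluene to be its value in the gas phase: within 0.6 kcal/mol of that value eight times out of ten; the ranking is kept in 1,015 of 1,083 ranked pairs; for a single reaction energy the median shift is 0.6 kcal/mol, two times the difference's 0.3 kcal/mol or more; the 0.6 kcal/mol reflects how the differences scatter, not how accurate the continuum model is.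

In this pair the difference changes by 1.1 kcal/mol, outside the rule's 0.6 kcal/mol; and the 2-pyridyl member keeps the lower reaction energy from the gas phase to the conductor-like model of toluene.

How often such an estimate holds was counted on some computed cases of the class; for further cases it may hold less often.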